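`Fc1ccccc1[C:2]#[N+:5][O-:6].COC(=O)[C:1]#[C:4]C(F)(F)F`

C2-C1 and O6-C4 are the bonds to look at in `Fc1ccccc1[C:2]#[N+:5][O-:6].COC(=O)[C:1]#[C:4]C(F)(F)F>>COC(=O)[c:1]1[c:2](-c2ccccc2F)[n:5][o:6][c:4]1C(F)(F)F`: which bonds are made here, and is any broken?

The step drawn here, read from left to right, is a 1,3-dipolar cycloaddition of a nitrile oxide to an alkyne.

Two bonds form, C2-C1 and O6-C4, and none is drawn as breaking. Each of the two triple bonds, C2-N5 and C1-C4, becomes a ring bond of the product.

What does the nitrile oxide bring to the step? In `[O-:6][N+:5]#[C:2]c1ccccc1F` the reacting atoms are the chain C2, N5 and O6, with a triple bond from C2 to N5, a formal positive charge on N5 and a formal negative charge on O6. C2 bears a benzene ring, and fluorine stands on the ring carbon next to the one joined to C2.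

What does the alkyne bring? In `COC(=O)[C:1]#[C:4]C(F)(F)F` the triple bond joins C1 and C4, and neither carbon bears hydrogen. C1 bears the methyl ester group, and C4 bears the trifluoromethyl group.

What is new in the product? It has a five-membered isoxazole ring made of C1, C2, N5, O6 and C4. In that ring C2 bears the fluorophenyl group and is bonded to C1, which bears the ester group, while O6 is bonded to C4, which bears the trifluoromethyl group.

Gas phase, electronic energies, barriers from the separated molecules; the geometries come from B3LYP-D3(BJ)/def2-SVP.

-3.7 kcal/mol: by so much this step's barrier moves from M06-2X/def2-TZVP, 10.7 kcal/mol, to ωB97M-V/def2-TZVP, 7.0 kcal/mol.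

Its class, 138 steps computed alike, has a median of -3.0 kcal/mol for that change, with eight of ten from -3.8 kcal/mol to -1.6 kcal/mol: this step lies inside that span.

For a next step of this class computed alike, add the class's median to its barrier at M06-2X/def2-TZVP and allow 1.4 kcal/mol either way for the barrier at ωB97M-V/def2-TZVP: in the class itself that held for eight of ten or more of the steps.

For this step the sum of 10.7 kcal/mol and the median is 7.7 kcal/mol; the barrier at ωB97M-V/def2-TZVP is 7.0 kcal/mol, 0.7 kcal/mol away, within the allowance; without the median the distance is 3.7 kcal/mol.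

This step belongs to the 138 steps counted.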